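Question: which bonds have to be made and broken when `N#C[C:2]1=[C:4](c2c(F)c(F)c(F)c(F)c2F)[C@@H:6]2O[C@H:7]1[CH:1]=[CH:5]2>>N#C[C:2]#[C:4]c1c(F)c(F)c(F)c(F)c1F.o1[cH:6][cH:5][cH:1][cH:7]1` runs as drawn, and what does each reacting atom carry?

As drawn, from left to right, this step is a retro-Diels-Alder loss of an alkyne from a 7-oxanorbornadiene to a furan.

C6-C4 and C7-C2 break, and every other change is a change of bond order between atoms that are already joined. The reactant is a neutral bicycle. Its six-membered carbocycle runs through C1, C5, C6, C4, C2 and C7, and one oxygen atom bridges C6 and C7. That bridge closes two five-membered rings, each holding the oxygen: one with C4 and C2, the other with C5 and C1. C6 and C7 are the bridgeheads. C6 is bonded to C4, C5, the oxygen and one hydrogen; C7 is bonded to C2, C1, the oxygen and one hydrogen. C2-C4 and C5-C1 are drawn as double bonds. C2 bears the cyano group. C4 bears the pentafluorophenyl ring, a benzene ring with fluorine on five of its carbons, joined to C4 through the sixth. C5 and C1 each bear one hydrogen. The two bonds that break therefore tie the two bridgeheads to the substituted pair of alkene carbons, C6-C4 on one side and C7-C2 on the other. The cyano group and the pentafluorophenyl ring stand outside the set of changing bonds.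

The one molecule becomes two. C2-C4 rises to a triple bond, and this new alkyne carries the cyano group on C2 and the pentafluorophenyl ring on C4. C6-C5 and C1-C7 each rise to a double bond, and C5-C1 drops to a single bond. The oxygen keeps its bonds to C6 and C7 and now stands in a five-membered ring with C6, C5, C1 and C7, each of these four carbons bearing its hydrogen.

In this class one molecule passes through the saddle point; level, geometries and harmonic frequencies: B3LYP-D3(BJ)/def2-SVP; an ideal gas, 298.15 K, 1 atm; barriers count from the reactant at its lowest located minimum. Added here are the changes in zero-point energy and thermal enthalpy and the entropy term, which is minus the temperature times the change in entropy. In electronic energy 31.3 kcal/mol, in free energy 28.1 kcal/mol: this reaction's correction comes to -3.2 kcal/mol. One molecule keeps its translation and nearly all its rotation: the entropy term alone comes to -1.5 kcal/mol. Four in five of 196 counted reactions of the class show a correction from -4.4 kcal/mol to -3.0 kcal/mol, median -3.8 kcal/mol; here it lies inside that range. What to try on a further reaction of the class: take off 3.8 kcal/mol, allow a margin of 0.8 kcal/mol; at least four cases in five stayed inside that. 31.3 kcal/mol less 3.8 kcal/mol leaves 27.5 kcal/mol; computed: 28.1 kcal/mol; the gap, 0.6 kcal/mol, lies inside the margin.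

How often such an estimate holds was counted on some computed cases of the class; for further cases it may hold less often.

B3LYP-D3(BJ)/def2-SVP puts this step's electronic barrier too low: on the same geometries ωB97M-V/def2-TZVP gives 38.8 kcal/mol.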